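One position varies here, and I start there. It is the group on the carbon that carries two methyl groups, right next to the alkyne. Five groups are tried at that place: 4-bromophenyl, 2-methoxyphenyl, pentafluorophenyl, 3-(trifluoromethyl)phenyl and 3-cyanophenyl.

Now to what they share. I take the 4-bromophenyl member as my drawing: `[Cl:6][C:7][Cl:9].CC(C)(c1ccc(Br)cc1)[C:5]#[CH:1]>>CC(C)(c1ccc(Br)cc1)[C:5]1=[CH:1][C@:7]1([Cl:6])[Cl:9]`. The carbene `[Cl:6][C:7][Cl:9]` meets the alkyne `[CH:1]#[C:5]C(C)(C)c1ccc(Br)cc1`. The carbene carbon is C7. The alkyne ends are C1, which bears the hydrogen, and C5, which bears the carbon with the two methyl groups. Two bonds form: C7-C1 and C7-C5. The product `CC(C)([C:5]1=[CH:1][C:7]1([Cl:6])[Cl:9])c1ccc(Br)cc1` holds a three-membered ring with a double bond in it. C1-C5 is a triple bond in the reactant and a double bond in the product. Nothing breaks as drawn.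

What differs, and where does it sit? Every change lies on the benzene ring. That ring hangs on the methyl-bearing carbon, and that carbon hangs on C5. So the varied atoms are never bonded to C1, C5 or C7. I sort the members by place on the ring. The 2-methoxyphenyl member, `C#CC(C)(C)c1ccccc1OC`, has its group on the ring atom beside the attachment point. The 3-(trifluoromethyl)phenyl member, `C#CC(C)(C)c1cccc(C(F)(F)F)c1`, and the 3-cyanophenyl member, `C#CC(C)(C)c1cccc(C#N)c1`, have theirs two ring bonds away from it. The 4-bromophenyl member has its bromine opposite the attachment point. The pentafluorophenyl member, `C#CC(C)(C)c1c(F)c(F)c(F)c(F)c1F`, has fluorine on all five free ring positions.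

How high is the barrier in each? I fix my terms for the energies: the level is ωB97M-V/def2-TZVP//B3LYP-D3(BJ)/def2-SVP in the gas phase and the energies are given in electronic energy, unless something else is named; a barrier is counted from the separated molecules. I begin with two members that differ in ring place. In the calculation, the barrier in electronic energy above the separated molecules at ωB97M-V/def2-TZVP//B3LYP-D3(BJ)/def2-SVP in the gas phase for the 4-bromophenyl member, 2.2 kcal/mol, and that for the 2-methoxyphenyl member, 1.2 kcal/mol, are about the same. Next I set the pentafluorophenyl member beside a member from the pair I grouped: the barrier in electronic energy above the separated molecules at ωB97M-V/def2-TZVP//B3LYP-D3(BJ)/def2-SVP in the gas phase for the pentafluorophenyl member, 0.8 kcal/mol, is lower than that for the 3-(trifluoromethyl)phenyl member, 2.0 kcal/mol. The 3-cyanophenyl member still needs its number, and for it the calculation gives a barrier of 2.0 kcal/mol in electronic energy above the separated molecules at ωB97M-V/def2-TZVP//B3LYP-D3(BJ)/def2-SVP in the gas phase for the 3-cyanophenyl member. Across the whole set I note a range of 1.4 kcal/mol between the lowest and the highest value of the barrier in electronic energy above the separated molecules at ωB97M-V/def2-TZVP//B3LYP-D3(BJ)/def2-SVP in the gas phase in the series.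

Which other quantity changes from member to member? I try the reaction energy. Every member closes the same new ring. In rising order of the reaction energy in electronic energy between the separate, relaxed molecules of the two sides at ωB97M-V/def2-TZVP//B3LYP-D3(BJ)/def2-SVP in the gas phase: the 2-methoxyphenyl member, -70.4 kcal/mol; the pentafluorophenyl member, -69.3 kcal/mol; the 3-(trifluoromethyl)phenyl member, -68.0 kcal/mol, and the 4-bromophenyl member, -67.9 kcal/mol, and the 3-cyanophenyl member, -67.8 kcal/mol, about the same.

Now a distance. How long is C7-C5 at the transition state? In rising order of the length of C7-C5 at the transition state: the 3-(trifluoromethyl)phenyl member, 2.15 Å, and the 3-cyanophenyl member, 2.15 Å, and the pentafluorophenyl member, 2.16 Å, and the 4-bromophenyl member, 2.17 Å, about the same; the 2-methoxyphenyl member, 2.21 Å.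

How far have the bonds come at that point? I need one more convention here: by bond order is meant the Wiberg bond order in the IAO basis, by charge the IAO charge, at B3LYP-D3(BJ)/def2-SVP. Where does the saddle point stand on the path? In the calculation, the transition state is early in all five members. In figures, the two forming bonds have made 22% of their change in bond order on average at the transition state of the 2-methoxyphenyl member, and the two forming bonds have made 26% of their change in bond order on average at the transition state of the 3-(trifluoromethyl)phenyl member.

How evenly do C7-C1 and C7-C5 change? The optimised structures have a synchronicity of 0.97 at the transition state of the 2-methoxyphenyl member and a synchronicity of 0.94 at the transition state of the pentafluorophenyl member. Beside these stand a synchronicity of 0.95 at the transition state of the 4-bromophenyl member, a synchronicity of 0.95 at the transition state of the 3-(trifluoromethyl)phenyl member and a synchronicity of 0.94 at the transition state of the 3-cyanophenyl member. For one member I can set the two new bonds side by side: at the transition state of the 2-methoxyphenyl member, C7-C5 and C7-C1 are about equally far along.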